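`CCC(=O)/[CH:3]=[CH:9]/[CH2:1][Se@:2](C)=[O:8]`

A: On C3 sits a ketone group with an ethyl arm, C9 is the alkene partner of C3, and C1 is a methylene end bonded to Se2, which also bears a methyl group and O8: `CCC(=O)/[CH:3]=[CH:9]/[CH2:1][Se@:2](C)=[O:8]>>CCC(=O)[C@@H:3]([CH:9]=[CH2:1])[O:8][Se:2]C`.

B: Which bonds must change?

A: C3-O8 forms and C1-Se2 breaks, while C9-C1 gains double-bond character and C3-C9 drops to a single bond. Se2-O8 drops to a single bond too. At the transition state the reacting atoms form a ring of five atoms. The step drawn here, read from left to right, is a [2,3]-sigmatropic rearrangement of an allylic sulfoxide or selenoxide (the Mislow-Evans type).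

B: How high should the climb be, from the structures alone?

A: The forecaster reasoned that the carbon-selenium bond was weak and that the polarized selenium-oxygen bond gave the oxygen strong nucleophilic character. It expected the carbonyl group to leave C3 somewhat electron poor and so help the oxygen approach, mistaking C3 for the electrophilic end of the alkene, which in this enone is the β carbon, C9.

B: And the energy of the product side?

A: One would expect the alkene to lose its conjugation with the ketone, and the new alkene should carry one substituent only. The forecaster reasoned that the strong new carbon-oxygen bond should outweigh both losses, so the step should run downhill all the same.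

B: Then to the numbers. Where does the count begin?

A: Barriers are counted from the reactant at its lowest located minimum; unless something else is named they are given in electronic energy, in the gas phase, at ωB97M-V/def2-TZVP//B3LYP-D3(BJ)/def2-SVP. The calculation arrives at a barrier in electronic energy above the reactant at its lowest located minimum at ωB97M-V/def2-TZVP//B3LYP-D3(BJ)/def2-SVP in the gas phase that comes to 18.5 kcal/mol. The blind forecast of 17.0 kcal/mol for the barrier in electronic energy above the reactant at its lowest located minimum at ωB97M-V/def2-TZVP//B3LYP-D3(BJ)/def2-SVP in the gas phase was 1.5 kcal/mol too low, which counts as a hit.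

B: Is there another place to start?

A: A second starting point yields a barrier in electronic energy above the minimum at the reactant end of the path at ωB97M-V/def2-TZVP//B3LYP-D3(BJ)/def2-SVP in the gas phase that comes to 17.3 kcal/mol.

B: What do other levels make of the same structures?

A: With the saddle point and the minima on both sides kept as optimised at B3LYP-D3(BJ)/def2-SVP, the barrier in electronic energy above the reactant at its lowest located minimum in the gas phase comes to 9.3 kcal/mol at B3LYP-D3(BJ)/def2-SVP, 10.8 kcal/mol at B3LYP/6-31G(d), 12.9 kcal/mol at PBE0-D3(BJ)/def2-SVP, 16.2 kcal/mol at PBE0-D3(BJ)/def2-TZVP and 18.5 kcal/mol at ωB97M-V/def2-TZVP.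

B: And each shift against the level of the geometry?

A: First, set against B3LYP-D3(BJ)/def2-SVP, B3LYP/6-31G(d)//B3LYP-D3(BJ)/def2-SVP raises the barrier, counted from the reactant at its lowest located minimum, by 1.5 kcal/mol, both in electronic energy in the gas phase. Next, set against B3LYP-D3(BJ)/def2-SVP, PBE0-D3(BJ)/def2-SVP//B3LYP-D3(BJ)/def2-SVP raises the barrier, counted from the reactant at its lowest located minimum, by 3.6 kcal/mol, both in electronic energy in the gas phase. Finally, set against B3LYP-D3(BJ)/def2-SVP, PBE0-D3(BJ)/def2-TZVP//B3LYP-D3(BJ)/def2-SVP raises the barrier, counted from the reactant at its lowest located minimum, by 6.9 kcal/mol, both in electronic energy in the gas phase.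

B: What about a surrounding medium?

A: Two media come with two continuum models each. For the first, going from the gas phase to a conductor-like polarizable continuum model of acetonitrile at B3LYP-D3(BJ)/def2-SVP, in electronic energy, raises the barrier, counted from the reactant at its lowest located minimum, by 2.9 kcal/mol, and going from the gas phase to the SMD (solvation model based on density) continuum model of acetonitrile at B3LYP-D3(BJ)/def2-SVP, in electronic energy, raises the barrier, counted from the reactant at its lowest located minimum, by 3.1 kcal/mol. For the second, going from the gas phase to a conductor-like polarizable continuum model of toluene at B3LYP-D3(BJ)/def2-SVP, in electronic energy, raises the barrier, counted from the reactant at its lowest located minimum, by 1.7 kcal/mol, and going from the gas phase to the SMD (solvation model based on density) continuum model of toluene at B3LYP-D3(BJ)/def2-SVP, in electronic energy, raises the barrier, counted from the reactant at its lowest located minimum, by 1.8 kcal/mol.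

B: Where does the step lead?

A: The step has a reaction energy in electronic energy between the minima at the two ends of the path at ωB97M-V/def2-TZVP//B3LYP-D3(BJ)/def2-SVP in the gas phase that comes to -11.4 kcal/mol. The calculation also finds a reaction energy in electronic energy between the minima at the two ends of the path at B3LYP-D3(BJ)/def2-SVP in the gas phase that comes to -14.0 kcal/mol. It gives a reaction energy in electronic energy between the separate, relaxed molecules of the two sides at ωB97M-V/def2-TZVP//B3LYP-D3(BJ)/def2-SVP in the gas phase that comes to -10.5 kcal/mol. The blind forecast of -6.0 kcal/mol for the reaction energy in electronic energy between the separate, relaxed molecules of the two sides at ωB97M-V/def2-TZVP//B3LYP-D3(BJ)/def2-SVP in the gas phase was 4.5 kcal/mol too high.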